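`COc1ccccc1[N+:2](=[CH2:9])[CH-:8]/[CH:6]=[CH:5]\[CH3:3]`

H3-C9 and H3-C3 are the two bonds at issue in `COc1ccccc1[N+:2](=[CH2:9])[CH-:8]/[CH:6]=[CH:5]\[CH3:3]>>COc1ccccc1[N:2]([CH3:9])/[CH:8]=[CH:6]\[CH:5]=[CH2:3]`. As drawn, from left to right, this step is a [1,6] shift of hydrogen from a methyl group, cis to the dipole on the far carbon of the vinyl group, to the methylene end of a vinyl azomethine ylide, giving an N-methyl-1-aminodiene.

In the reactant, N2 carries a formal plus charge and C8 a formal minus charge, and N2-C9 is drawn as a double bond. C9 bears two hydrogens. C3 is a methyl carbon with three hydrogens, H3 among them. C5-C6 is drawn as a double bond, with C3 and C8 cis across it. The remaining substituent on N2 is a phenyl ring with a methoxy group ortho to the nitrogen. The two carbons that exchange H3 are linked through C5, C6, C8 and N2, four atoms between them. The product is an aminodiene with no formal charge on any atom. H3-C9 forms, and C9 becomes a methyl carbon on N2. H3-C3 breaks, and C3 becomes a terminal methylene carbon with two hydrogens. N2-C9 drops to a single bond. C3-C5 rises to a double bond. C6-C8 also rises to a double bond, drawn cis, with N2 and C5 on the same side of it. C5-C6 drops to a single bond, and it now joins the two double bonds of the diene, whose C8 end is bonded to N2.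

Both reaction energies are differences between the reactant and the product, each at its lowest located minimum, product side less reactant side; the geometries, the harmonic frequencies and the energies all come from one level, B3LYP-D3(BJ)/def2-SVP in the gas phase; throughout this class one molecule becomes another; for the free energies every species is an ideal gas at 1 atm and 298.15 K; the entropy term is minus the temperature times the change of entropy, product side less reactant side, a plus sign for entropy lost. This step has an electronic reaction energy of -26.0 kcal/mol; in free energy it stands at -23.0 kcal/mol: a correction of +3.0 kcal/mol. +1.6 kcal/mol is the entropy term by itself: with the count of molecules unchanged, translation carries over and rotation nearly so; beside the entropy term stands +1.4 kcal/mol of zero-point energy and thermal enthalpy. Taking every class together, over 17,607 computed steps in which one molecule becomes another, none larger than 26 non-hydrogen atoms, the corrections have their median at +0.1 kcal/mol; -1.6 kcal/mol to +3.1 kcal/mol holds four in five; without a class to go by, the rule by the count of molecules gives the estimate: the electronic reaction energy itself, with a margin of 3.0 kcal/mol. In this one class 127 steps are counted: median correction +1.4 kcal/mol, four fifths of them between +0.3 kcal/mol and +2.5 kcal/mol; this step's own correction lies over that range. With the class known, add 1.4 kcal/mol to a further step's electronic reaction energy to get the one in free energy, with a margin of 1.1 kcal/mol (how far that range reaches from its median: at least four in five of the counted steps stay within that margin); both margins are on the correction between the two kinds of energy, neither on the level's own error; the class's margin, 1.1 kcal/mol, is more than half of its median correction's 1.4 kcal/mol: the class's rule tells the sign of the correction rather than its size. Worked on this step, the rule by the count of molecules keeps -26.0 kcal/mol; the calculation has -23.0 kcal/mol; the two lie 3.0 kcal/mol apart, inside the count's margin of 3.0 kcal/mol. With the class known, -26.0 kcal/mol plus 1.4 kcal/mol comes to -24.6 kcal/mol, which leaves 1.6 kcal/mol to the computed -23.0 kcal/mol, outside the class's margin of 1.1 kcal/mol; of the two the class's rule lands nearer.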